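Let us start with what the forecaster could see, and what not. It saw the drawn structures, the list of bonds that change, and the question being asked. It saw no number of any kind.

On the board we have the open chain `C/[CH:7]=[C:6](N)\[C:2](N)=[CH:4]\N` and the ring `C[CH:7]1[CH:4](N)[C:2](N)=[C:6]1N`. The four carbons run C7, C6, C2, C4. C7 carries a methyl group, and each of C6, C2 and C4 carries an amino group. The two ends of the chain meet, so C4-C7 forms and a ring of four atoms closes. In the drawing C2-C4 drops to a single bond, C6-C7 drops to a single bond, and C2-C6 rises to a double bond.

Now the forecast. The forecaster reasoned that the open chain is a stabilized starting point, and it thought that the three amino groups reinforce its conjugation. It reasoned that the small ring, with two carbons gone from trigonal to tetrahedral, would be less stabilized. The closure should therefore cost energy overall, in the forecaster's view. From that it inferred that the transition state would lie toward the product side. It expected the forming bond to be fairly short there, yet still longer than the final single bond would be. The forecaster thought that the amino groups on C2 and C6 might ease the closure somewhat, but it judged that the loss of conjugation and the twisting of the chain ends would weigh more. So the climb was expected to be a costly one.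

What does the calculation give? We look at geometry before anything else. At the saddle point the calculation puts C4-C7 at 2.20 Å at the transition state, and in the closed ring it gives C4-C7 at 1.60 Å at the product end of the path. Along the way, the path has a single stage.

How far have the bonds changed at the top? A word on definitions here: the bond orders are of Wiberg's kind, in the IAO basis and the charges are IAO charges, at B3LYP-D3(BJ)/def2-SVP. The calculation finds C4-C7 with a bond order of 0.48 at the transition state, and around the ring C2-C4 with a bond order of 1.22, C2-C6 with a bond order of 1.44 and C6-C7 with a bond order of 1.25. Expressed as progress, C4-C7 stands at 49% of its change in bond order.

The charges on the two chain ends are worth a glance as well. On C4 the calculation gives a charge of -0.10 e on C4 at the reactant end of the path and a charge of -0.03 e on C4 at the transition state. On C7 it gives a charge of -0.24 e on C7 at the reactant end of the path and a charge of -0.22 e on C7 at the transition state.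

Now we need energies, and our convention for them: unless something else is named, an energy here is an electronic energy at ωB97M-V/def2-TZVP on geometries from B3LYP-D3(BJ)/def2-SVP in the gas phase, and a barrier is counted from the minimum at the reactant end of the path. For the closure the calculation gives a 34.4 kcal/mol barrier in electronic energy above the minimum at the reactant end of the path at ωB97M-V/def2-TZVP//B3LYP-D3(BJ)/def2-SVP in the gas phase. From chain to ring it gives a reaction energy of 5.0 kcal/mol in electronic energy between the minima at the two ends of the path at ωB97M-V/def2-TZVP//B3LYP-D3(BJ)/def2-SVP in the gas phase.

Then we go through the guesses one at a time. On the distance between the chain ends: the blind forecast of 2.15 Å for C4-C7 at the transition state came out 0.05 Å too short, which counts as a hit. On where the saddle point sits along the path: the blind forecast that the transition state would be late does not hold: the transition state is central. On the height of the climb: the blind forecast of 40.0 kcal/mol for the barrier in electronic energy above the minimum at the reactant end of the path at ωB97M-V/def2-TZVP//B3LYP-D3(BJ)/def2-SVP in the gas phase came out 5.6 kcal/mol too high.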